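What barrier does the step `O[CH2:9][OH:8].N[N:1]=[CH2:6]>>O[CH:9]=[O:8].N[NH:1][CH3:6]` have in two kinds of calculation, where does it stand among the steps of its class, and what is to be allowed for on a next step of that class?

In methanediol, `O[CH2:9][OH:8]`, C9 carries two hydroxyl groups, that of O8 and a second one, and also bears H9 and one other hydrogen; in formaldehyde hydrazone, `[CH2:6]=[N:1]N`, the methylene end C6 is double-bonded to N1, and N1 carries an amino group. Sorted by what happens to the bonds, this step stands with steps that start from two molecules, from a public data set, recomputed alike, in which likewise a carbon-hydrogen bond forms, a hydrogen-nitrogen bond forms, a carbon-hydrogen bond breaks, a hydrogen-oxygen bond breaks, a carbon-oxygen single bond becomes a double bond and a carbon-nitrogen double bond becomes a single bond. For the class it counts which bonds change and which of them share an atom, nothing else in the molecules; no member has more than 8 non-hydrogen atoms.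

Two hydrogens pass from methanediol to the hydrazone. H9 passes from C9 to C6: C9-H9 breaks and H9-C6 forms. H8 passes from O8 to N1: O8-H8 breaks and H8-N1 forms. C9-O8 rises to a double bond and C6-N1 drops to a single bond. At the saddle point the reacting atoms form a ring of six atoms. The products are formic acid, `[O:8]=[CH:9]O`, in which C9 now bears O8 as a carbonyl oxygen, and methylhydrazine, `[CH3:6][NH:1]N`, in which C6 is now a methyl carbon and N1 bears the former H8.

On geometries from B3LYP-D3(BJ)/def2-SVP throughout: electronic energies in the gas phase, with barriers from the separated molecules. At M06-2X/def2-TZVP this step's barrier is 29.4 kcal/mol, at ωB97M-V/def2-TZVP 29.1 kcal/mol: a move by -0.3 kcal/mol. Among the 31 steps of its class computed alike the median move is 0.0 kcal/mol; between -1.0 kcal/mol and +0.5 kcal/mol lie eight of ten: this step lies inside that span. The class's median move, 0.0 kcal/mol, is small: what counts on a next step of this class computed alike is the allowance: the barrier at M06-2X/def2-TZVP with the median added came within 1.0 kcal/mol of the barrier at ωB97M-V/def2-TZVP in eight of ten or more of these steps. If nothing is added, this step's barrier at M06-2X/def2-TZVP is 0.3 kcal/mol off the one at ωB97M-V/def2-TZVP; with the median added the sum reads 29.4 kcal/mol and misses by 0.3 kcal/mol: within the allowance. This step is itself among the 31 steps counted.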